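`C[Si](C)(C)[c:5]1o[cH:8][cH:9][cH:2]1.FC[CH:4]=[O:1]`

Look at the ring of six reacting atoms, C5, C2, C9, C8, C4 and O1, in the step you have in front of you: `C[Si](C)(C)[c:5]1o[cH:8][cH:9][cH:2]1.FC[CH:4]=[O:1]>>C[Si](C)(C)[C@@:5]12O[C@@H:8]([CH:9]=[CH:2]1)[C@@H:4](CF)[O:1]2`.

The step drawn here, read from left to right, is a hetero-Diels-Alder reaction of a diene with a heterodienophile.

Partner A is `C[Si](C)(C)[c:5]1[cH:2][cH:9][cH:8]o1`, which bears C2, C5, C8 and C9, and partner B is `[O:1]=[CH:4]CF`, which bears O1 and C4.

What has to change? Two bonds form, C8-C4 and C5-O1. C9-C2 rises to a double bond, and C8-C9, C2-C5 and C4-O1 each drop to a single bond. What sits on the reacting atoms? You will find the trimethylsilyl group on C5, the fluoromethyl group and a hydrogen on C4, and a hydrogen on C8. The ring oxygen of partner A stays bonded to both C5 and C8.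

That leaves you with three open questions. How far has each new bond come at the transition state? What does it cost to bend the partners into shape? How high is the barrier?

Take the geometry now. The saddle point, which is endo, shows C8-C4 at 1.76 Å and C5-O1 at 2.04 Å at the transition state. Compare the far end, with C8-C4 at 1.57 Å at the product end of the path and C5-O1 at 1.48 Å.

Next you need a measure of progress: the bond orders are of Wiberg's kind, in the IAO basis, at B3LYP-D3(BJ)/def2-SVP. How far has each bond travelled? C8-C4 has made 74% of its change in bond order at the transition state, and C5-O1 has made 42% of its change in bond order. Which of the two has come further? At the transition state, C5-O1 is less advanced than C8-C4. And where does this point lie on the path? This is a central transition state, and along the path the bonds change in one stage.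

Now for the energies: unless the sentence names something else, read every energy as free energy (low modes after Grimme, 1 atm) at ωB97M-V/def2-TZVP on geometries from B3LYP-D3(BJ)/def2-SVP in the gas phase and every barrier as measured from the separated molecules.

Which pair of frontier orbitals lies closer? The gap from the HOMO of partner A to the LUMO of partner B at B3LYP-D3(BJ)/def2-SVP, 4.9 eV, is smaller than the gap from the HOMO of partner B to the LUMO of partner A at B3LYP-D3(BJ)/def2-SVP, 7.5 eV.

What is the price of bending? The electronic distortion energy of partner A at B3LYP-D3(BJ)/def2-SVP in the gas phase, 34.3 kcal/mol, is larger than that of partner B, 25.7 kcal/mol. Against that cost stands an electronic interaction energy of -43.5 kcal/mol between the two distorted partners at the transition state at B3LYP-D3(BJ)/def2-SVP in the gas phase.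

So how high is the barrier? The calculation gives a 35.7 kcal/mol barrier above the separated molecules, in free energy (low modes after Grimme, 1 atm) at ωB97M-V/def2-TZVP//B3LYP-D3(BJ)/def2-SVP in the gas phase.

And where does the step end? You arrive at a 21.3 kcal/mol reaction energy between the separate, relaxed molecules of the two sides, in free energy (low modes after Grimme, 1 atm) at ωB97M-V/def2-TZVP//B3LYP-D3(BJ)/def2-SVP in the gas phase.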